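The bonds to be made in `O=C(Nc1ccc(cc1-n1cnc(-c2ccc(cc2)OC)n1)C)OC[C:9]#[CH:5].c1(OC)ccc(cc1)[N:7]=[N+:3]=[N-:4]>>c1(OC)ccc(-[n:7]2[c:9]([cH:5][n:4][n:3]2)COC(=O)Nc2c(-n3nc(-c4ccc(OC)cc4)nc3)cc(C)cc2)cc1` are C5-N4 and C9-N7. The atoms of C5-C9 stay joined in the product, and so do those of N7-N3 and N3-N4.

What sits on these atoms? In the substrate, C5 and C9 share a triple bond. C5 carries hydrogen, and C9 carries the methylene group next to the carbamate oxygen. Beyond the carbamate nitrogen stands a methylated benzene ring, which bears a triazole ring with its own methoxyphenyl group. In the anisyl azide, N7 carries the methoxyphenyl ring, N3 is the central nitrogen with a formal positive charge, and N4 is the terminal nitrogen with a formal negative charge.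

The drawing shows a cycloaddition of an azide to a terminal alkyne that gives the 1,5-triazole.

The product holds a new five-membered ring. Its neighbouring atoms C9 and N7 carry the methylene group and the methoxyphenyl ring, and C5 keeps its hydrogen. Both energies and geometries were computed with OrbMol v2, a neural network potential. The potential imitates ωB97M-V with def2-TZVPD. A small network trained on similar steps at the potential's target DFT level corrected both geometries and energies.

How do the lengths of the two new bonds compare at the saddle point? C5-N4 at the saddle, 2.11 Å, is shorter than C9-N7, 2.17 Å. Set beside these stand C5-N4 at 1.35 Å at the product end of the path and C9-N7 at 1.36 Å at the end of the path.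

How much bonding do those distances carry? GFN2-xTB gave the Wiberg bond orders and the charges. The new bonds show a C5-N4 bond order of 0.29 at the saddle and a C9-N7 bond order of 0.23.

And what of the bonds that stay joined? The alkyne side has a C5-C9 bond order of 2.59. The azide side has an N7-N3 bond order of 1.44 and an N3-N4 bond order of 2.08.

Does charge pass between the partners, and in which direction? The substrate has given up electron density at the transition state, and the anisyl azide has taken up electron density at the saddle point.

That leaves the energies: how large is the barrier, and what does the step as a whole give? For both questions, energies are gas-phase electronic energy, counted from the complex of both partners. The calculation puts this step at a 27.7 kcal/mol barrier. For the step as a whole there is a reaction energy that comes to -67.7 kcal/mol, between the minima at either end. The start is one located arrangement of the partners, in one conformer, which need not be the lowest. The drawing leaves out a hydrogen bond from a hydrogen on nitrogen of the substrate to a bridging oxygen of the anisyl azide (five bonds from N7), present at the start.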